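`COc1cccc(/[CH:5]=[S+:2]/[O-:1])c1.FC(F)(F)[C:4]#[CH:9]`

Five atoms make up the ring in which the bonds change at the saddle point: C5, S2 and O1 from one molecule, C4 and C9 from the other. The step as drawn is `COc1cccc(/[CH:5]=[S+:2]/[O-:1])c1.FC(F)(F)[C:4]#[CH:9]>>COc1cccc([C@H:5]2[S:2][O:1][CH:9]=[C:4]2C(F)(F)F)c1`. The step drawn here, read from left to right, is a 1,3-dipolar cycloaddition of a sulfine (a thiocarbonyl oxide) to an alkyne.

The sulfine `COc1cccc(/[CH:5]=[S+:2]/[O-:1])c1` brings a three-atom unit that runs from C5 through S2 to O1. C5 is joined to S2 by a double bond. S2 carries a formal positive charge, and O1, bound to S2 by a single bond, carries a formal negative charge. C5 bears one hydrogen and a benzene ring, and that ring holds a methoxy group in the meta position relative to C5. The alkyne `[CH:9]#[C:4]C(F)(F)F` is a three-carbon chain with a triple bond between C4 and C9. C9 is the terminal carbon and bears one hydrogen. C4 bears the trifluoromethyl group.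

Two bonds form, and each joins an end of the sulfine unit to an alkyne carbon. C5-C4 is a new bond, from the sulfine carbon to the carbon that bears the trifluoromethyl group. O1-C9 is the other new bond, from the sulfine oxygen to the terminal carbon. C5-S2 drops to a single bond. C4-C9 drops from a triple to a double bond. S2-O1 is drawn as a single bond on both sides of the arrow.

The product `COc1cccc([C@H:5]2[S:2][O:1][CH:9]=[C:4]2C(F)(F)F)c1` holds a new ring closed by the two new bonds, and it carries neither formal charge. C5 now bears hydrogen, the methoxy-substituted benzene ring, S2 and C4, and it is a stereocentre, drawn in one configuration. S2 bears C5 and O1, and O1 bears S2 and C9. C9 bears its hydrogen, and C4 bears its trifluoromethyl group.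

In this class two molecules meet at the saddle point; level, geometries and harmonic frequencies: B3LYP-D3(BJ)/def2-SVP, gas phase; both barriers count from the separated molecules. Vibrations keep half a quantum each even at absolute zero: the zero-point energy; its change on the way to the saddle point goes into the barrier. 4.7 kcal/mol in electronic energy, 5.7 kcal/mol with zero-point energy: a correction of +1.0 kcal/mol. Over 615 counted reactions of the class: a median of +1.0 kcal/mol, +0.7 kcal/mol to +1.3 kcal/mol for four in five. For a further reaction of the class: its electronic barrier plus 1.0 kcal/mol, margin 0.3 kcal/mol: enough in at least four of five counted reactions. Here: 4.7 kcal/mol plus 1.0 kcal/mol makes 5.7 kcal/mol, against 5.7 kcal/mol computed: 0.0 kcal/mol apart, inside the margin. The def2-SVP basis is too small for the bonds of oxidised sulfur. On the same geometries the more reliable ωB97M-V/def2-TZVP gives this step an electronic barrier of 14.8 kcal/mol.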